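What sits on the reacting atoms of `CC(C)(C)[C:5]1=[CH:6][CH2:1]O[CH2:4]1`? In the ring, C1 and C4 each carry two hydrogens, and each is bonded to the ring oxygen. C5 carries the tert-butyl group and C6 carries one hydrogen, and these two atoms share the double bond. C6 is joined to C1, and C5 is joined to C4.

What has to change to reach `CC(C)(C)[c:5]1[cH:6][cH:1]o[cH:4]1` and `[H][H]`? H1-C1 and C4-H4 break, and H1-H4 forms. C1-C6 and C5-C4 gain double-bond character, and C6-C5 drops to a single bond.

The step drawn here, read from left to right, is a loss of dihydrogen from a five-membered ring (a 1,4-elimination across the ring).

What could be said of the barrier from the drawing alone? The forecaster reasoned that two strong carbon-hydrogen bonds would have to stretch a long way before the new bond repaid them. It expected the growing aromatic ring to ease the climb somewhat. The tert-butyl group should stay almost a spectator. For the overall balance, the forecaster reasoned that the aromatic gain and the new bond would be set against two lost carbon-hydrogen bonds, and it expected the step to end uphill.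

Before any figure can be trusted, its scale has to be fixed. The level is ωB97M-V/def2-TZVP//B3LYP-D3(BJ)/def2-SVP in the gas phase and the energies are given in electronic energy, unless something else is named; a barrier is counted from the reactant at its lowest located minimum.

How high, then, is the saddle point? The calculation finds a barrier of 53.9 kcal/mol in electronic energy above the reactant at its lowest located minimum at ωB97M-V/def2-TZVP//B3LYP-D3(BJ)/def2-SVP in the gas phase. The blind forecast of 55.0 kcal/mol for the barrier in electronic energy above the reactant at its lowest located minimum at ωB97M-V/def2-TZVP//B3LYP-D3(BJ)/def2-SVP in the gas phase was 1.1 kcal/mol too high, which counts as a hit.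

And what separates the two sides once they have relaxed? Their difference comes to a reaction energy of 14.4 kcal/mol in electronic energy between the separate, relaxed molecules of the two sides at ωB97M-V/def2-TZVP//B3LYP-D3(BJ)/def2-SVP in the gas phase. On that balance, the blind forecast of 15.0 kcal/mol for the reaction energy in electronic energy between the separate, relaxed molecules of the two sides at ωB97M-V/def2-TZVP//B3LYP-D3(BJ)/def2-SVP in the gas phase was 0.6 kcal/mol too high, which counts as a hit.

Is that first barrier the only one to quote? What does zero-point motion do to it? The answer is a barrier of 49.4 kcal/mol in electronic energy with zero-point energy above the reactant at its lowest located minimum at ωB97M-V/def2-TZVP//B3LYP-D3(BJ)/def2-SVP in the gas phase. Thermal terms come next, and they bring a barrier of 48.9 kcal/mol in enthalpy above the reactant at its lowest located minimum at ωB97M-V/def2-TZVP//B3LYP-D3(BJ)/def2-SVP in the gas phase.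

A rate asks for another quantity. The free energy of activation is the difference in free energy between the saddle point and the reactant, and it is the quantity that enters the rate constant.

The harmonic treatment yields a barrier of 50.1 kcal/mol in free energy (harmonic, 1 atm) above the reactant at its lowest located minimum at ωB97M-V/def2-TZVP//B3LYP-D3(BJ)/def2-SVP in the gas phase. What of the treatment of the low modes? Here the figure is a barrier of 49.9 kcal/mol in free energy (low modes after Grimme, 1 atm) above the reactant at its lowest located minimum at ωB97M-V/def2-TZVP//B3LYP-D3(BJ)/def2-SVP in the gas phase. And the standard state? The harmonic treatment now yields a barrier of 50.1 kcal/mol in free energy (harmonic, 1 M) above the reactant at its lowest located minimum at ωB97M-V/def2-TZVP//B3LYP-D3(BJ)/def2-SVP in the gas phase, and the low modes after Grimme yield a barrier of 49.9 kcal/mol in free energy (low modes after Grimme, 1 M) above the reactant at its lowest located minimum at ωB97M-V/def2-TZVP//B3LYP-D3(BJ)/def2-SVP in the gas phase.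

One question remains: what do other functionals say on the same structures? Keeping the structures of the saddle point and of the minima on both sides as B3LYP-D3(BJ)/def2-SVP gave them, the barrier in electronic energy above the reactant at its lowest located minimum in the gas phase is 51.1 kcal/mol at B3LYP-D3(BJ)/def2-SVP, 55.5 kcal/mol at M06-2X/6-311+G(d,p), 51.0 kcal/mol at PBE0-D3(BJ)/def2-TZVP and 53.9 kcal/mol at ωB97M-V/def2-TZVP.

How far does each move from the starting level? Set against B3LYP-D3(BJ)/def2-SVP, M06-2X/6-311+G(d,p)//B3LYP-D3(BJ)/def2-SVP raises the barrier, counted from the reactant at its lowest located minimum, by 4.5 kcal/mol, both in electronic energy in the gas phase. Likewise, set against B3LYP-D3(BJ)/def2-SVP, PBE0-D3(BJ)/def2-TZVP//B3LYP-D3(BJ)/def2-SVP moves the barrier, counted from the reactant at its lowest located minimum, by 0.0 kcal/mol, which counts as about the same, both in electronic energy in the gas phase.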